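Look at the board, all of you: `C=[CH:9][C:3](N)(N)[CH:6](C)[OH:2]>>C=[CH:9][CH:6](C)[C:3](N)(N)[OH:2]`. The forecaster thought straight away of a swap of two groups across one carbon-carbon bond. It reasoned that this was a concerted dyotropic-type shift.

Now read the drawing yourself. C3 carries two amino groups and the vinyl group through C9. C6 carries a methyl group and the hydroxyl oxygen O2. Two bonds break, C3-C9 and C6-O2. Two bonds form, C6-C9 and C3-O2.

What would such a step cost? The forecaster reasoned that no charged intermediate could help here. It pictured both migrating groups bridging C3 and C6 at once, and it thought that geometry inherently costly. Could the substituents soften that? The forecaster argued that the amino lone pairs would ease the electron deficiency at C3 as the vinyl group departs. It also thought those lone pairs would make C3 a good acceptor for the incoming oxygen. The vinyl pi system should bridge the two carbons in a three-centre fashion, and the oxygen should bridge with a lone pair. The methyl group on C6 might give some help to positive character there. Even so, the forecaster concluded that a double migration through a cyclic array of partial bonds should remain expensive.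

And the geometry? The forecaster expected both groups to stand roughly midway between their old and new carbons. C3-C9 should be stretched beyond a normal single bond. C6-O2 should be stretched somewhat less, because the forecaster thought oxygen would bridge more tightly. The forecaster concluded that the transition state should be central because it judged the two ends close in stability and the bond breaking and forming balanced.

Now to the calculation. The level is B3LYP-D3(BJ)/def2-SVP in the gas phase and the energies are given in electronic energy, unless something else is named; a barrier is counted from the minimum at the reactant end of the path. How high is the climb? The calculation gives a 92.6 kcal/mol barrier in electronic energy above the minimum at the reactant end of the path at B3LYP-D3(BJ)/def2-SVP in the gas phase. The blind forecast of 48.0 kcal/mol for the barrier in electronic energy above the minimum at the reactant end of the path at B3LYP-D3(BJ)/def2-SVP in the gas phase lies 44.6 kcal/mol under the calculated value. For the whole step you get a -4.0 kcal/mol reaction energy in electronic energy between the minima at the two ends of the path at B3LYP-D3(BJ)/def2-SVP in the gas phase.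

Turn now to the saddle point, where the reacting atoms form a ring of four atoms. The motion that carries you across it appears as a single imaginary frequency of 758i cm-1.

Take the bond from C3 to the vinyl group. The path goes from C3-C9 at 1.51 Å at the reactant end of the path to C3-C9 at 2.29 Å at the transition state. The forecast of 2.15 Å for C3-C9 is 0.14 Å shorter than the calculated value and counts as a hit. Next, the bond that holds the oxygen on C6. Here you find C6-O2 at 1.41 Å at the reactant end of the path and then C6-O2 at 1.98 Å at the transition state. The forecast of 2.05 Å for C6-O2 is 0.07 Å longer than the calculated value and counts as a hit.

And the new bonds? The optimised structure has C6-C9 at 2.11 Å and C3-O2 at 2.35 Å. The forecaster expected the oxygen roughly midway, but it stands nearer its old carbon than its new one. The product end of the path has C6-C9 at 1.51 Å at the product end of the path and C3-O2 at 1.42 Å.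

By bond order is meant the Wiberg bond order in the IAO basis, by charge the IAO charge. What about the migrating atoms themselves? The path has O2 with a charge of -0.55 e at the reactant end of the path and O2 with a charge of -0.83 e at the transition state. For the vinyl carbon you read C9 with a charge of -0.15 e at the reactant end of the path and C9 with a charge of -0.31 e at the transition state.

How far has each bond come? C3-C9 has covered 81% of the way to its product bond order, and C6-O2 has covered 64% of the way to its product bond order. C6-C9 has covered 39% of the way to its product bond order, while C3-O2 has covered 6% of the way to its product bond order. So bond breaking runs ahead of bond forming, where the forecaster had expected a balance. The bond order of C6-O2 at the transition state, 0.36, is larger than that of C3-C9, 0.19. The bond order of C3-O2 at the transition state, 0.08, is smaller than that of C6-C9, 0.39. The four forming and breaking bonds have made 47% of their change in bond order on average at the transition state, with a synchronicity of 0.65 at the transition state. Along the path the bonds change in one stage. The blind forecast that the transition state would be central holds: this is a central transition state.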